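`C[B:8](C)[CH2:9]/[CH:7]=[CH:1]/c1ccoc1`

B8 carries two methyl groups and sits on the methylene carbon C9. C9 is joined to C7, and C7 is double-bonded to C1, which carries a furan ring. Here is the step: `C[B:8](C)[CH2:9]/[CH:7]=[CH:1]/c1ccoc1>>C[B:8](C)[C@@H:1](c1ccoc1)[CH:7]=[CH2:9]`. On the right-hand side B8 sits on C1, beside the furan ring, and the double bond lies between C9 and C7. B8-C1 forms and B8-C9 breaks, while C7-C1 drops to a single bond and C9-C7 rises to a double bond. The step drawn here, read from left to right, is a 1,3-borotropic shift of an allylboron compound.

The forecaster pictured a compact cyclic transition state. It reasoned that the empty orbital on boron would overlap with the pi system of the allyl unit. It expected no charge separation, and it judged the cost to lie clearly below that of bond homolysis or polar ionization. The forecaster reasoned that the two methyl groups would leave the approach to C1 open and keep boron strongly Lewis acidic.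

For the two ends of the step, the forecaster reasoned that two effects would compete. It expected the conjugation of the alkene with the furan ring to be lost, at some cost. It expected a partial offset from donation by the ring-bearing carbon into the empty boron orbital. It also thought the terminal alkene would give some help. The forecaster concluded that the product should lie above the reactant.

For the figures that come next, barriers are counted from the reactant at its lowest located minimum; unless something else is named they are given in electronic energy, in the gas phase, at ωB97M-V/def2-TZVP//B3LYP-D3(BJ)/def2-SVP. The calculation puts the climb at a 14.6 kcal/mol barrier in electronic energy above the reactant at its lowest located minimum at ωB97M-V/def2-TZVP//B3LYP-D3(BJ)/def2-SVP in the gas phase. On the height of this climb, the blind forecast of 16.0 kcal/mol for the barrier in electronic energy above the reactant at its lowest located minimum at ωB97M-V/def2-TZVP//B3LYP-D3(BJ)/def2-SVP in the gas phase lies 1.4 kcal/mol over the calculated value and counts as a hit.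

Counting zero-point energy gives a 15.8 kcal/mol barrier in electronic energy with zero-point energy above the reactant at its lowest located minimum at ωB97M-V/def2-TZVP//B3LYP-D3(BJ)/def2-SVP in the gas phase. The enthalpy of activation is the heat needed, per mole at constant pressure, to take the reactant to the saddle point, with vibrations and thermal motion included. For enthalpy the figure is a 14.8 kcal/mol barrier in enthalpy above the reactant at its lowest located minimum at ωB97M-V/def2-TZVP//B3LYP-D3(BJ)/def2-SVP in the gas phase. Free energy brings an 18.1 kcal/mol barrier in free energy (harmonic, 1 atm) above the reactant at its lowest located minimum at ωB97M-V/def2-TZVP//B3LYP-D3(BJ)/def2-SVP in the gas phase. A different treatment of the low modes brings a 17.2 kcal/mol barrier in free energy (low modes after Grimme, 1 atm) above the reactant at its lowest located minimum at ωB97M-V/def2-TZVP//B3LYP-D3(BJ)/def2-SVP in the gas phase. A change of standard state brings an 18.1 kcal/mol barrier in free energy (harmonic, 1 M) above the reactant at its lowest located minimum at ωB97M-V/def2-TZVP//B3LYP-D3(BJ)/def2-SVP in the gas phase and a 17.2 kcal/mol barrier in free energy (low modes after Grimme, 1 M) above the reactant at its lowest located minimum at ωB97M-V/def2-TZVP//B3LYP-D3(BJ)/def2-SVP in the gas phase.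

Now keep the structures and swap the method: on the geometries optimised at B3LYP-D3(BJ)/def2-SVP, the saddle point's and those of the minima on both sides, the barrier in electronic energy above the reactant at its lowest located minimum in the gas phase comes to 17.3 kcal/mol at B3LYP-D3(BJ)/def2-SVP, 19.8 kcal/mol at B3LYP/6-31G(d), 19.2 kcal/mol at B3LYP-D3(BJ)/def2-TZVP, 12.2 kcal/mol at PBE0-D3(BJ)/def2-SVP and 14.6 kcal/mol at ωB97M-V/def2-TZVP. Taking the methods in turn, set against B3LYP-D3(BJ)/def2-SVP, B3LYP/6-31G(d)//B3LYP-D3(BJ)/def2-SVP raises the barrier, counted from the reactant at its lowest located minimum, by 2.5 kcal/mol, both in electronic energy in the gas phase. Next, set against B3LYP-D3(BJ)/def2-SVP, B3LYP-D3(BJ)/def2-TZVP//B3LYP-D3(BJ)/def2-SVP raises the barrier, counted from the reactant at its lowest located minimum, by 1.9 kcal/mol, both in electronic energy in the gas phase. Third, set against B3LYP-D3(BJ)/def2-SVP, PBE0-D3(BJ)/def2-SVP//B3LYP-D3(BJ)/def2-SVP lowers the barrier, counted from the reactant at its lowest located minimum, by 5.1 kcal/mol, both in electronic energy in the gas phase.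

That leaves where the step leads. The path ends with a 2.6 kcal/mol reaction energy in electronic energy between the minima at the two ends of the path at ωB97M-V/def2-TZVP//B3LYP-D3(BJ)/def2-SVP in the gas phase. The geometry's own method has a 4.8 kcal/mol reaction energy in electronic energy between the minima at the two ends of the path at B3LYP-D3(BJ)/def2-SVP in the gas phase. The separated molecules show a 4.4 kcal/mol reaction energy in electronic energy between the separate, relaxed molecules of the two sides at ωB97M-V/def2-TZVP//B3LYP-D3(BJ)/def2-SVP in the gas phase. The blind forecast of 4.0 kcal/mol for the reaction energy in electronic energy between the separate, relaxed molecules of the two sides at ωB97M-V/def2-TZVP//B3LYP-D3(BJ)/def2-SVP in the gas phase lies 0.4 kcal/mol under the calculated value and counts as a hit.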